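Which bonds have to be made and broken, named by their atom labels, in `C[SiH:2](C)[C@H:7]1[CH:4]=[CH:8][CH:1]=[C:3]1c1ccco1>>C[SiH:2](C)[C@@H:4]1[CH:7]=[C:3](c2ccco2)[CH:1]=[CH:8]1`? As drawn, from left to right, this step is a [1,5]-sigmatropic shift of a silyl group around a cyclopentadiene ring.

Si2-C4 forms and Si2-C7 breaks. These are the two bonds to silicon that the step exchanges, and the silicon atom passes from C7 to its ring neighbour C4.

What does the ring look like at the start? In the reactant five carbon atoms form the ring, in the sequence C7, C4, C8, C1, C3 and back to C7. C7 is the one saturated ring carbon: it bears a hydrogen and the dimethylsilyl group. Si2 carries two methyl groups and a hydrogen of its own. Double bonds join C4 to C8 and C1 to C3.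

What sits at the other reacting atoms? C4, C8 and C1 each bear a hydrogen. C3, the other ring neighbour of C7, bears no hydrogen and carries a furyl group, bonded through the furan carbon next to the furan oxygen.

How do the ring bonds answer the exchange at silicon? C4-C8 drops to a single bond and C1-C3 drops to a single bond. C7-C3 rises to a double bond and C8-C1 rises to a double bond.

What is new in the product? C4 is now the saturated ring carbon and the stereocentre, with a hydrogen and the dimethylsilyl group on it. C7 has become a doubly bonded ring carbon bearing a hydrogen, and its partner C3 keeps the furyl group.

Counted from the reactant at its lowest located minimum: electronic energies, gas phase, geometries from B3LYP-D3(BJ)/def2-SVP throughout.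

This step's barrier is 14.3 kcal/mol at B3LYP/def2-SVP and 15.9 kcal/mol at B3LYP-D3(BJ)/def2-SVP: it moves by +1.6 kcal/mol. Of its class 212 steps are computed alike: for them that move has a median of -0.4 kcal/mol, and eight of ten lie between -1.1 kcal/mol and +0.4 kcal/mol: this step lies over the upper end of that span. The class's median move, -0.4 kcal/mol, is small: what counts on a next step of this class computed alike is the allowance: the barrier at B3LYP/def2-SVP with the median added came within 0.8 kcal/mol of the barrier at B3LYP-D3(BJ)/def2-SVP in eight of ten or more of these steps. For this step the sum did not come within the allowance: 13.9 kcal/mol, 2.0 kcal/mol from its barrier at B3LYP-D3(BJ)/def2-SVP.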